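What could the forecaster see, and what could it not? It saw the structures, the bonds that change, the level and the medium, and it saw no number from the calculation. The reaction as drawn is `c1c(C#Cc2ccccc2)sc(c1)/[CH:5]=[N:8]/c1ccc(F)cc1.[CH:3]1=[C:6]([N:7]2[C@H]([C:4]([OH:1])=O)CCC2)CCCC1>>[C:4](=O)([O-:1])[C@H]1/[N+:7](CCC1)=[C:6]1/CCCC[C@@H:3]1[C@@H:5]([NH:8]c1ccc(cc1)F)c1ccc(s1)C#Cc1ccccc1`.

As drawn, the step is an addition of a proline enamine to an imine.

The substrate carries the imine, with C5 double-bonded to N8. The cyclohexanone proline enamine carries C3 double-bonded to C6, with N7 on C6, and an acid group with H1 on O1. Between the two sides, C5-C3 forms, N8-H1 forms and H1-O1 breaks. C6-C3 turns into a single bond, N8-C5 becomes a single bond and N7-C6 rises to a double bond. The product carries a positive charge on N7 and a negative charge on O1.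

What must be asked next? Three things: the height of the barrier and the two distances at the saddle point. The forecaster reasoned that attack on C5 without the proton would create a strongly basic nitrogen. It thought that separated charge with no surroundings to carry it would be costly. It concluded that proton delivery should keep pace with the forming C5-C3 bond. The forecaster judged N8 fairly basic and the acid a good donor. H1 should therefore sit slightly past the midpoint of its transfer. The N8-H1 distance should stay clearly longer than a normal bond. Conjugation with the thiophene ring should make C5 somewhat less electrophilic, and protonation should compensate for that. The forecaster expected a moderately advanced C5-C3 bond. It reasoned that a very nucleophilic enamine and internal acid activation would hold the barrier down. The unsupported charge and the loss of a neutral conjugated imine should work the other way.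

Before any energy can be trusted, its terms must be fixed. Barriers count from the complex of both partners, in gas-phase electronic energy.

Structures and energies come from OrbMol v2, a neural network potential.

How high is the climb, then? The calculation puts it at a 16.2 kcal/mol barrier. The blind guess of 12.0 kcal/mol for the barrier was 4.2 kcal/mol too low. The start is one located arrangement of the partners, in one conformer, which need not be the lowest.

And what separates the two sides of the drawn reaction? The answer is a reaction energy that comes to 3.2 kcal/mol between the two end minima.

Next come the bonds, and a distance alone may tell too little, so the measure of bond strength needs defining. GFN2-xTB gave the bond orders, of Wiberg's kind.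

What does the new carbon-carbon contact look like at the saddle point? The optimised structure has a C5-C3 length of 2.27 Å at the saddle point. The forecast of 2.08 Å for C5-C3 came out 0.19 Å too short.

What is that distance to be compared with? The product has C5-C3 measuring 1.60 Å at the product end of the path. The bond order adds a second measure, C5-C3 with a bond order of 0.29 at the transition state.

What about the bonds that change their order around the new one? The computed structure carries C6-C3 with a bond order of 1.41, N7-C6 with a bond order of 1.34 and N8-C5 with a bond order of 1.35. On the acid group there is O1-C4 with a bond order of 1.43.

That leaves the proton, and both of its partners must be asked. On the donor side the calculation finds H1-O1 of length 0.98 Å at the reactant end of the path. Against this stands H1-O1 measuring 1.69 Å at the transition state, together with H1-O1 with a bond order of 0.08.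

What does the receiving side have to be set against? The product has N8-H1 of length 1.02 Å at the path's product end. The saddle point itself has N8-H1 with a bond order of 0.82 in the transition state and N8-H1 measuring 1.04 Å at the transition state. The guess of 1.30 Å for N8-H1 proved 0.26 Å too long. Proton delivery runs well ahead of the forming C5-C3 bond, rather than keeping pace with it as forecast. The potential was trained to match ωB97M-V/def2-TZVPD. One shift fitted to DFT on similar steps lowered the energy of the saddle point by three tenths of a kcal/mol. Zero-point energy is not part of the electronic energies, while a hydrogen moves in this step.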